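`F[C:2]F.CCC[C:9](C)=[CH2:5]>>CCC[C@@:9]1(C)[C:2](F)(F)[CH2:5]1`

`F[C:2]F.CCC(=O)[C:9](C)=[CH2:5]>>CCC(=O)[C@:9]1(C)[C:2](F)(F)[CH2:5]1`

One class holds both reactions shown: taken from left to right as drawn, either one is an addition of a singlet carbene to an alkene (cyclopropanation).

In the propyl member and the propanoyl member alike, the left-hand side holds the same carbene, whose carbon C2 bears two fluorine atoms, and an alkene in which the terminal methylene carbon C5 is double-bonded to C9, a carbon that also carries a methyl group. The right-hand side of each holds a single molecule, a cyclopropane, whose three-membered ring consists of C2, C5 and C9. Both right-hand sides have two bonds that their left-hand sides lack, C2-C5 and C2-C9. No bond between the labelled atoms is gone, and C5-C9 drops to a single bond. The one group that is changed stands on C9. In the propyl member it is a propyl group, a saturated chain of three carbons. In the propanoyl member it is a propanoyl group, attached through its carbonyl carbon, which also bears the oxygen and an ethyl group. On the left-hand side of each reaction this group sits on an alkene carbon, and on the right-hand side on a ring carbon. In both places that carbon is C9, an atom whose bonds change.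

Reactants and products keep their gas-phase structures, and the solvent model is applied to these in a single-point calculation; only the medium changes; the reaction energies stay electronic and at B3LYP-D3(BJ)/def2-SVP; both reaction energies are defined alike: the difference between the separate, relaxed molecules of the two sides, with the left-hand side subtracted; lower means further towards the negative; at 1.0 kcal/mol or less apart, two reaction energies are too close to call.

Taken in the gas phase, the reaction energy is -55.9 kcal/mol in the propyl member's case and -54.2 kcal/mol in the propanoyl member's; the two differ by 1.7 kcal/mol, with the propyl member the lower.

In a conductor-like polarizable continuum model of toluene the reaction energy of the propyl member is -55.8 kcal/mol and that of the propanoyl member -54.1 kcal/mol: a difference of 1.7 kcal/mol, and the propyl member lies lower.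

The difference, the propanoyl member's reaction energy less the propyl member's, is what a formal exchange would cost or give: the propanoyl member's reaction forwards together with the propyl member's backwards.

The propyl member's reaction energy shifts by +0.1 kcal/mol between the gas phase and the conductor-like model of toluene; the propanoyl member's shifts by +0.1 kcal/mol: the difference stays at +1.7 kcal/mol, the same to the tenth.

The count for this class covers 106 pairs built from 78 reactions: a reaction energy shifts by 0.3 kcal/mol in the median, a difference by 0.1 kcal/mol (sizes only); eight in ten differences change by 0.3 kcal/mol at most; a lower member is named in the gas phase in 65 pairs; in the conductor-like model of toluene that member stays lower in 64, gives way in none, and the call is too close in 1; that count includes this pair.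

On a further pair from this class, the difference in the gas phase serves as the estimate in the conductor-like model of toluene, to within 0.3 kcal/mol eight times out of ten; the lower member stays the lower in 64 of 65 pairs that can be ranked; the 0.1 kcal/mol of a difference compares with 0.3 kcal/mol for a reaction energy on its own: at least double; whether the continuum model is right in itself, these counts do not say.

In this pair the difference is the same to the tenth at both settings, within the rule's 0.3 kcal/mol; in the gas phase as in the conductor-like model of toluene, the lower reaction energy belongs to the propyl member.

How often such an estimate holds was counted on some computed cases of the class; for further cases it may hold less often.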